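Start at the reactant end of the path, before any bond has started to change. You have two separate molecules there, and the reaction as drawn joins them into one: `Cl[C:3]#[N+:7][O-:2].CC[C:6](C)=[S:1]>>CC[C@@:6]1(C)[O:2][N:7]=[C:3](Cl)[S:1]1`. The step drawn here, read from left to right, is a 1,3-dipolar cycloaddition of a nitrile oxide to a thiocarbonyl group.

What do you see on the left? The nitrile oxide `Cl[C:3]#[N+:7][O-:2]` reads, from one end of the chain, chlorine, C3, N7, O2. C3 and N7 are joined by a triple bond, N7 carries a formal plus charge, and O2 carries a formal minus charge. The one substituent in this molecule is the chlorine on C3.

And the second molecule? The thiocarbonyl compound `CC[C:6](C)=[S:1]` has a double bond between C6 and S1. What sits on C6? A methyl group and an ethyl group. S1 carries no further group.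

Now read the right-hand side, `CC[C@@:6]1(C)[O:2][N:7]=[C:3](Cl)[S:1]1`, and ask which bonds have changed. C3-S1 forms, and O2-C6 forms: those are the two new bonds, and through them a ring closes over C3, S1, C6, O2 and N7. Does anything leave? Every atom of the two molecules stands in the product, and no bond breaks as drawn. C3-N7 is drawn as a triple bond on the left and as a double bond on the right. S1-C6 drops to a single bond. O2-N7 is drawn as a single bond on both sides, and the formal charges on N7 and O2 are absent from the product as drawn.

Count the neighbours, atom by atom. C3 has two on the left and three on the right: the chlorine, N7 and S1. C6 goes from three neighbours to four: the methyl group, the ethyl group, S1 and O2. These four are all different, and the product is drawn with one configuration at C6. S1 and O2 each go from one neighbour to two. N7 has the same two neighbours, C3 and O2, at both ends.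

Between the two ends stands the saddle point, and there the reacting atoms form a ring of five atoms.

Counted from the complex of the two partners, the energies are electronic, at B3LYP-D3(BJ)/def2-SVP in the gas phase; how far a bond has come is measured by the share made of its change in Wiberg bond order from end to end of the path. 5.2 kcal/mol up to the saddle point, -42.3 kcal/mol from end to end of the path. The saddle point in numbers: C3-S1 2.53 Å (bond order 0.21) and O2-C6 2.49 Å (bond order 0.15). On the mean the two forming bonds have come 18% of their way at the saddle point; the 64 steps of its class computed alike show a median of 23%, eight of ten between 18% and 24%: this step lies at the lower edge of that span, within a point of its end. Of these steps the half with a reaction energy of -35.4 kcal/mol or under has its saddle points at a median of 20%, the other half at 24%: in this class the bonds have come less far at the saddle points of the more downhill steps; this step is of the more downhill half. Beside two other classes computed alike, from the most downhill on, each with its median reaction energy and the median of how far the bonds have come at its saddle points: this step's own class, 64 steps: -35.4 kcal/mol, 23%; 131 steps of the kind a transfer of two hydrogens from formic acid to a carbonyl group, drawn as one step: -17.1 kcal/mol, 42%; 89 steps of the kind a loss of carbon dioxide from a 1,3,4-oxadiazol-2(3H)-one to a nitrile imine: +38.3 kcal/mol, 70%. Within 5 points of the median of this step's class: there lie eight of ten or more of its steps, and so much a next step of the class has to allow for; less far the more downhill that next step is. For steps of this kind the more reliable ωB97M-V/def2-TZVP puts the reaction energy about 10 kcal/mol lower than B3LYP-D3(BJ)/def2-SVP does, which would make it about -52 kcal/mol for this step. At ωB97M-V/def2-TZVP the median reaction energy for this step's class would be about -45 kcal/mol in place of -35.4 kcal/mol.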